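`CC(C)(C)[C+]([CH:4]=[CH2:5])[CH:7]=[CH2:6]>>CC(C)(C)C1=[CH:7][CH2:6][CH2:5][CH+:4]1`

`Br[C+]([CH:4]=[CH2:5])[CH:7]=[CH2:6]>>BrC1=[CH:7][CH2:6][CH2:5][CH+:4]1`

Each of the two reactions drawn here, read from left to right, is a 4 pi electrocyclic ring closure of a pentadienyl cation.

Both members share one five-carbon chain: a central cationic carbon carries two vinyl arms, C4-C5 and C7-C6, with C5 and C6 as their methylene ends. In both reactions one new bond forms, C5-C6, so a ring closes. C5-C4 drops to a single bond, and C7-C6 drops to a single bond. No two bonded atoms are separated. The one group that is changed is the substituent on the central carbon: a tert-butyl group in the tert-butyl member, a bromine atom in the bromo member. It sits next to C4 and C7, and two bonds from each of C5 and C6, the atoms that join. Each product holds a five-membered ring of carbon atoms. In that ring the substituted carbon is double-bonded to C7, C5 and C6 are methylene carbons, and the positive charge stands on C4.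

The energies in both media rest on the geometries optimised in the gas phase; no lower barrier is named where the two lie within 1.0 kcal/mol; the numbers compared are electronic energies at B3LYP-D3(BJ)/def2-SVP; for either member a barrier is the height above the reactant at its lowest located minimum. In the gas phase the calculation gives 7.8 kcal/mol for the tert-butyl member and 14.1 kcal/mol for the bromo member; between the two lies a gap of 6.3 kcal/mol, the tert-butyl member being the lower. For the tert-butyl member the barrier in a conductor-like polarizable continuum model of toluene is 6.6 kcal/mol, for the bromo member it is 11.9 kcal/mol: the two lie 5.3 kcal/mol apart, and the tert-butyl member has the lower barrier. Between the gas phase and the conductor-like model of toluene the two barriers move by -1.2 kcal/mol (the tert-butyl member) and -2.2 kcal/mol (the bromo member); the gap between the two, counted as the bromo member's barrier less the tert-butyl member's, changes from +6.3 kcal/mol to +5.3 kcal/mol, by 1.0 kcal/mol. Over 45 counted pairs, made of 32 reactions of this class, a single barrier moves by a median of 1.4 kcal/mol, the gap of a pair by a median of 0.6 kcal/mol, signs left aside; eight of ten gaps stay within 1.0 kcal/mol; 40 of the pairs have a gap that is called in the gas phase: in the conductor-like model of toluene the order is kept in 38 of these, turned round in none and too close to call in 2; this pair is among those counted. If a further pair of this class is in question, the gap in the conductor-like model of toluene is usually found within 1.0 kcal/mol of the gap in the gas phase; a single barrier is another matter: its median move, 1.4 kcal/mol, is at least twice the gap's, 0.6 kcal/mol; these numbers leave aside how near the continuum model comes to the truth. This pair's own move of the gap, 1.0 kcal/mol, lies within the 1.0 kcal/mol that covers eight cases of ten; the tert-butyl member has the lower barrier in the gas phase and in the conductor-like model of toluene alike: the order holds.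

How often such an estimate holds was counted on some computed cases of the class; for further cases it may hold less often.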